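`COC(OC)[C@H:3]([CH:9]=[CH2:7])[N+:6](C)(C)[O-:2]>>COC(OC)/[CH:3]=[CH:9]/[CH2:7][O:2][N:6](C)C`

`CC(C)[C@H:3]([CH:9]=[CH2:7])[N+:6](C)(C)[O-:2]>>CC(C)/[CH:3]=[CH:9]/[CH2:7][O:2][N:6](C)C`

As drawn, from left to right, either reaction is a [2,3]-Meisenheimer rearrangement of an allylic amine oxide.

Same in both reactions: a positively charged nitrogen, N6, carries two methyl groups, the negatively charged oxygen O2 and the stereocentre C3. C3 also carries a hydrogen and a vinyl group, with C9 attached to C3 and C7 as the terminal methylene end. In the dimethoxymethyl member and the isopropyl member alike, C7-O2 forms and C3-N6 breaks. C7-C9 drops to a single bond and C9-C3 rises to a double bond. O2 stays on N6, so the oxygen ends up between the nitrogen and C7.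

One group differs, and it sits directly on C3, the atom whose bond to N6 breaks. In the dimethoxymethyl member, that group is a carbon bearing two methoxy groups and a hydrogen. In the isopropyl member, it is a carbon bearing two methyl groups and a hydrogen. No bond of either group forms or breaks in the drawing.

Each product is an open chain with no formal charges: the dimethylamino nitrogen N6 on O2, O2 on the methylene C7, then a trans double bond from C9 to C3, with the varied group on C3. The stereocentre at C3 is gone in both.

Which barrier is the lower is said only for gaps over 1.0 kcal/mol; the kind of energy and the level stay the same throughout: electronic energy, at B3LYP-D3(BJ)/def2-SVP; both members' barriers are counted from the reactant at its lowest located minimum; the energies in both media rest on the geometries optimised in the gas phase.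

In the gas phase the calculation gives 8.9 kcal/mol for the dimethoxymethyl member and 10.8 kcal/mol for the isopropyl member, a gap of 1.9 kcal/mol with the dimethoxymethyl member as the lower.

In a conductor-like polarizable continuum model of acetonitrile the barrier is 13.2 kcal/mol for the dimethoxymethyl member and 13.9 kcal/mol for the isopropyl member; the gap, 0.7 kcal/mol, is too close to call.

The barriers move by +4.3 kcal/mol for the dimethoxymethyl member and by +3.1 kcal/mol for the isopropyl member between the gas phase and the conductor-like model of acetonitrile: the gap (the isopropyl member's barrier less the dimethoxymethyl member's) goes from +1.9 kcal/mol to +0.7 kcal/mol and so moves by 1.2 kcal/mol.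

Across 128 counted pairs of 81 reactions in this class, a single barrier moves by a median of 4.5 kcal/mol, the gap of a pair by a median of 0.8 kcal/mol, signs left aside; eight of ten gaps stay within 1.3 kcal/mol; of the 64 pairs with a called gap in the gas phase the order is the same in the conductor-like model of acetonitrile for 56, the other way round for none and too close to call for 8; the class's count takes in this pair too.

If a further pair of this class is in question, carry the gap over from the gas phase to the conductor-like model of acetonitrile unchanged and allow 1.3 kcal/mol, which covers eight cases of ten; a single barrier is another matter: its median move, 4.5 kcal/mol, is at least twice the gap's, 0.8 kcal/mol; these numbers leave aside how near the continuum model comes to the truth.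

The gap of this pair moves by 1.2 kcal/mol, which lies within the 1.3 kcal/mol that covers eight cases of ten; and the order that is called in the gas phase cannot be called in the conductor-like model of acetonitrile.

How often such an estimate holds was counted on some computed cases of the class; for further cases it may hold less often.

Outside that comparison, on the same geometries, the more reliable ωB97M-V/def2-TZVP gives gas-phase barriers of 19.9 kcal/mol for the dimethoxymethyl member and 20.1 kcal/mol for the isopropyl member. By those values the two barriers are too close to rank.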